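`Fc1cc(F)cc([C:7]([CH:8]=[C:1]=[O:5])=[O:4])c1.C1C[C:3](=[O:2])C1`

The bonds O4-C3 and C1-O2 have to be made, and you find their four atoms in the reaction as drawn: `Fc1cc(F)cc([C:7]([CH:8]=[C:1]=[O:5])=[O:4])c1.C1C[C:3](=[O:2])C1>>Fc1cc(F)cc([C:7]2=[CH:8][C:1](=[O:5])[O:2][C:3]3(CCC3)[O:4]2)c1`. The step drawn here, read from left to right, is a [4+2] cycloaddition of an alpha-oxoketene with a carbonyl compound to a 1,3-dioxin-4-one. What has to break? No bond is lost outright, and the other changes you can see are changes of order. Take the left-hand molecule. C1 is the central carbon of a ketene: it carries O5 and stands doubly bonded to C8. C8 bears one hydrogen and is joined by a single bond to C7. C7 is a ketone carbon, doubly bonded to O4, and it carries a phenyl ring with two fluorine atoms, each meta to the ring carbon bound to C7. And the other molecule? It is cyclobutanone, a four-membered carbon ring whose carbonyl carbon C3 bears O2 by a double bond and has two ring methylene groups as its neighbours. Now go through the changes as drawn. O4-C3 forms, and C1-O2 forms. C3-O2 drops to a single bond, as does O4-C7. C8-C1 drops to a single bond, and C7-C8 rises to a double bond. Which atoms make up the new ring? O4, C3, O2, C1, C8 and C7: you count a six-membered ring. C3 now bears two oxygen atoms and is the spiro centre shared with the four-membered ring, C1 bears O5 as a carbonyl oxygen, and C7 bears the fluorinated phenyl ring.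

Geometries from B3LYP-D3(BJ)/def2-SVP; on them electronic energies in the gas phase, barriers from the complex of the two partners. From the separated molecules this step's barrier at B3LYP/def2-SVP reads 3.6 kcal/mol; they first bind to a complex 3.6 kcal/mol below them, and from that complex the barriers here are counted. The depth of the complex is no sharp number here: in a double-zeta basis close partners borrow each other's basis functions, and that lowers both the complex and the transition state by a few kcal/mol against the separated molecules. The barrier of this step: 7.2 kcal/mol at B3LYP/def2-SVP; 6.1 kcal/mol at B3LYP-D3(BJ)/def2-SVP; the move, -1.1 kcal/mol. Over 248 steps of the class, computed alike, that change has a median of -0.7 kcal/mol; its middle eight tenths run from -1.7 kcal/mol to +1.4 kcal/mol: this step lies inside that span. In eight of ten or more of these steps the class's median, added to the barrier at B3LYP/def2-SVP, gave the barrier at B3LYP-D3(BJ)/def2-SVP to within 2.1 kcal/mol: on a next step of the class computed alike allow for that much. On this step itself 7.2 kcal/mol with the median added gives 6.5 kcal/mol, 0.4 kcal/mol from the 6.1 kcal/mol at B3LYP-D3(BJ)/def2-SVP: within that allowance; taken as it is, the barrier at B3LYP/def2-SVP misses that at B3LYP-D3(BJ)/def2-SVP by 1.1 kcal/mol; this step is one of the 248 steps counted.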